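In `CCCC(C)(C)[C:4]#[CH:8].C[S:7][OH:1]>>CCCC(C)(C)[C:4](=[CH2:8])[S@:7](C)=[O:1]`, the bonds to make are C8-H1 and C4-S7, and the bond to break is O1-H1. As drawn, from left to right, this step is a syn addition of a sulfenic acid to an alkyne over five centres, giving the vinyl sulfoxide. The alkyne, `[CH:8]#[C:4]C(C)(C)CCC`, is a terminal one: C8 is the end carbon and carries a single hydrogen, and C4 is the inner carbon. C4 is attached to a quaternary carbon that bears two methyl groups and a propyl chain. The other molecule, `C[S:7][OH:1]`, is methanesulfenic acid: S7 bears a methyl group and O1, and O1 bears H1. In this one step, H1 moves from O1 to C8 and S7 attaches to C4. The product is `[CH2:8]=[C:4]([S@:7](C)=[O:1])C(C)(C)CCC`. C4 and C8 are now joined by a double bond in place of the triple bond. C8 is a methylene end with two hydrogens, and C4 bears the sulfur and the quaternary carbon. S7 bears C4, its methyl group and O1, drawn with a double bond to sulfur, and it is a stereocentre drawn with one configuration. Counted from the separated molecules: electronic energies, gas phase, geometries from B3LYP-D3(BJ)/def2-SVP throughout. At B3LYP-D3(BJ)/def2-SVP this step's barrier is 6.2 kcal/mol, at B3LYP-D3(BJ)/def2-TZVP 8.4 kcal/mol: a move by +2.2 kcal/mol. The moves of 338 steps computed alike in its class have the median +1.7 kcal/mol; between +1.2 kcal/mol and +2.8 kcal/mol fall eight of ten moves: this step lies inside that span. The barrier at B3LYP-D3(BJ)/def2-TZVP of a next step computed alike is estimated by its barrier at B3LYP-D3(BJ)/def2-SVP with the class's median added, give or take 1.1 kcal/mol: eight of ten or more of the counted steps lay inside. With nothing added this step's barriers at B3LYP-D3(BJ)/def2-SVP and at B3LYP-D3(BJ)/def2-TZVP lie 2.2 kcal/mol apart; adding the median gives 7.9 kcal/mol and leaves 0.5 kcal/mol: within the allowance. This step belongs to the 338 steps counted.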